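In `[H]/N=C\[C:6]1([NH:7]N)[NH:3][CH:1]1N>>[H]/N=C\[C:6](=[N:3]\[H])[CH:1](N)[NH:7]N`, the bond to be made is C1-N7, and the bonds to be broken are C1-N3 and N7-C6. The class of this step gathers steps that start from one molecule, drawn from a public data set and recomputed alike, in each of which, as here, a carbon-nitrogen bond forms, two carbon-nitrogen bonds break and a carbon-nitrogen single bond becomes a double bond. In the steps of one class the same bonds change and the same ones share an atom; the members have at most 10 non-hydrogen atoms. The reactant `[H]/N=C\[C:6]1([NH:7]N)[NH:3][CH:1]1N` is an aziridine, and its three-membered ring consists of C1, N3 and C6. N3 is the ring nitrogen and bears one hydrogen. C1 bears one hydrogen and an amino group. C6 bears no hydrogen; outside the ring it carries a hydrazinyl group, attached through N7, and an imine carbon whose nitrogen bears one hydrogen. N7 bears one hydrogen and the terminal amino group of the hydrazinyl unit. In the step, N7 leaves C6 and becomes attached to C1, the neighbouring ring carbon. At the saddle point, the reacting atoms C1, N3, C6 and N7 form a ring of four atoms. The product `[H]/N=C\[C:6](=[N:3]\[H])[CH:1](N)[NH:7]N` is an open chain. C6-N3 rises to a double bond, and C6 is now an imine carbon directly attached to the imine carbon it carried from the start. C1 now bears N7 in place of N3, beside its amino group and its hydrogen. Geometries from B3LYP-D3(BJ)/def2-SVP; on them electronic energies in the gas phase, barriers from the minimum at the reactant end of the path. At B3LYP-D3(BJ)/def2-SVP this step's barrier is 48.3 kcal/mol, at ωB97M-V/def2-TZVP 51.6 kcal/mol: a move by +3.3 kcal/mol. For that change the class's median is +0.1 kcal/mol over 162 steps computed alike; eight of ten lie between -2.4 kcal/mol and +4.5 kcal/mol; this step lies inside that span. The class's median move is small, +0.1 kcal/mol, so it is the allowance that counts; what carries over to a next step computed alike is the barrier at B3LYP-D3(BJ)/def2-SVP plus the class's median, with an allowance of 4.4 kcal/mol, as an estimate of the barrier at ωB97M-V/def2-TZVP: it held in eight of ten or more of these steps. This step's own barriers, 48.3 kcal/mol at B3LYP-D3(BJ)/def2-SVP and 51.6 kcal/mol at ωB97M-V/def2-TZVP, differ by 3.3 kcal/mol; the class's median added gives a sum of 48.4 kcal/mol, 3.2 kcal/mol away: within the allowance. This step is one of the 162 steps counted.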